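In `COC(=O)[C:6]#[N+:4][N-:8]C.COB(OC)[C:1]#[CH:7]>>COB(OC)[c:1]1[c:6](C(=O)OC)[n:4][n:8](C)[cH:7]1` two bonds have to be made, C6-C1 and N8-C7, and none breaks outright; the triple bonds C6-N4 and C1-C7 each drop to a double bond. Now the partners, as a note to self. One molecule is an open chain of three reacting atoms, C6, N4 and N8. C6 is triply bonded to N4, and N4 is singly bonded to N8. N4 carries the formal positive charge and N8 the formal negative one. N4 has no neighbours beyond those two atoms. C6 bears a methyl ester group, attached through its carbonyl carbon, and N8 bears a plain methyl group. The other molecule brings two reacting atoms, C1 and C7. A boron atom with two methoxy groups stands directly on C1, which makes C1 the substituted end. C7 is the terminal end and carries one hydrogen. The boron-bearing carbon pairs with the ester-bearing carbon, and the hydrogen-bearing carbon pairs with the methyl-bearing nitrogen. The product has a new five-membered ring and no formal charges. Its ring atoms C1, C6, C7 and N8 now bear the boron group, the ester, a hydrogen and the methyl group in that order, and N4 bears only its two ring bonds.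
We have computed 33 reactions of this reaction's class ourselves and counted them into a card (a summary in numbers, counted over reactions of one class); as drawn, each of them is a 1,3-dipolar cycloaddition of a nitrile imine to an alkyne; these reactions all pair a nitrile imine with a terminal alkyne; the card takes, of each reaction, the path that bonds the substituted carbon of the alkyne to the carbon end of the dipole; each holds 10 to 15 non-hydrogen atoms in all. Electronic energies throughout, at ωB97M-V/def2-TZVP//B3LYP-D3(BJ)/def2-SVP in the gas phase; barriers are measured from the separated molecules. Eight of ten barriers of the card lie between 1.5 kcal/mol and 9.4 kcal/mol; the median is 5.5 kcal/mol. Estimating each member by the median of all the others gives a mean absolute error of 2.3 kcal/mol, and 52% of the members come out within two kcal/mol. The other members' median gives this reaction 5.7 kcal/mol. For this reaction the calculation gives a barrier of 4.7 kcal/mol. Of the card's barriers eight in ten fill a range, and this one lies inside it. At 1.0 kcal/mol too high, the estimate's miss is smaller than the card's mean error of 2.3 kcal/mol. At the saddle point, in eight of ten of the card's reactions C6-C1 measures between 2.32 Å and 2.47 Å; the card's estimate is 2.36 Å, the calculated length 2.38 Å; in eight of ten of the card's reactions N8-C7 measures between 2.28 Å and 2.45 Å; the card's estimate is 2.38 Å, the calculated length 2.37 Å.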